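Which name carries the addition of `O=C/[CH:6]=[CH:9]/Cl` to `[CH2:3]=[CH:5][CH:1]=[CH2:2]` at the smaller barrier, endo or exo?

I start with the atoms. The diene is a chain of four carbons, C3, C5, C1 and C2, with its double bonds at C3-C5 and C1-C2. C3 and C2 are its two methylene ends. C5 and C1 are its inner carbons. The partner has its double bond at C6-C9. C6 carries the aldehyde group and C9 carries the chlorine. Each of these two carbons holds one hydrogen as well.

Now the bonds. Two new bonds must form, and I name them: C3-C6 forms and C2-C9 forms. C5-C1 rises to a double bond. C3-C5 drops to a single bond, C1-C2 drops to a single bond, and C6-C9 drops to a single bond. The carbon-oxygen double bond of the aldehyde group stays as it is, and so does the bond to chlorine. The six carbons C3, C5, C1, C2, C9 and C6 close into a ring of six atoms, and that ring keeps one double bond, between its two former inner diene carbons.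

This list is the same on both paths. The fork lies in the name alone. The exo path runs `[CH2:3]=[CH:5][CH:1]=[CH2:2].O=C/[CH:6]=[CH:9]/Cl>>O=C[C@@H:6]1[CH2:3][CH:5]=[CH:1][CH2:2][C@H:9]1Cl`. The endo path runs `[CH2:3]=[CH:5][CH:1]=[CH2:2].O=C/[CH:6]=[CH:9]/Cl>>O=C[C@H:6]1[CH2:3][CH:5]=[CH:1][CH2:2][C@@H:9]1Cl`. I compare the two products, `O=C[C@@H:6]1[CH2:3][CH:5]=[CH:1][CH2:2][C@H:9]1Cl` and `O=C[C@H:6]1[CH2:3][CH:5]=[CH:1][CH2:2][C@@H:9]1Cl`. They have the same ring and the same two substituents, and the chirality marks at C6 and C9 are swapped between them. They are mirror images, and the hand drawn is arbitrary: each path gives both enantiomers. At each transition state the reacting atoms form a ring of six atoms, and the diene is s-cis.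

Three questions stay open. Where along the way does each saddle point stand? Which of the two forming bonds has come further on each path? How high is each saddle point?

I want a yardstick for progress at a saddle point. The bond orders are of Wiberg's kind, in the IAO basis, at B3LYP-D3(BJ)/def2-SVP. I take position along the path next. The transition state is early in both paths.

Now the exo path. C3-C6 is the new bond at the aldehyde-bearing carbon, and C2-C9 is the new bond at the chlorine-bearing carbon. Which of the two has come further? C2-C9 is further along than C3-C6 at the exo transition state.

Now the endo path, with the same pair of bonds to ask about. Does the answer change here? C2-C9 is further along than C3-C6 at the endo transition state.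

I have the bonds. I need heights now. Energies are given in electronic energy at ωB97M-V/def2-TZVP//B3LYP-D3(BJ)/def2-SVP in the gas phase, unless something else is named, and a barrier is counted from the separated molecules. I set the two saddle points beside each other. Going from the endo path to the exo path raises the barrier in electronic energy above the separated molecules at ωB97M-V/def2-TZVP//B3LYP-D3(BJ)/def2-SVP in the gas phase by 1.1 kcal/mol, from 17.5 kcal/mol to 18.6 kcal/mol. Which name goes with the smaller barrier, then? The endo path is favoured over the exo path, of the paths computed.

I move on to what separates the two paths. Do the products separate them too? The reaction energy in electronic energy between the separate, relaxed molecules of the two sides at ωB97M-V/def2-TZVP//B3LYP-D3(BJ)/def2-SVP in the gas phase on the endo path, -47.4 kcal/mol, and that on the exo path, -47.4 kcal/mol, are about the same.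

Next I lay the two saddle points side by side once more, this time for the progress of their forming bonds. The two paths are about the same in the mean share of their change in bond order that the two forming bonds have made, the share of its change in bond order that C3-C6 has made, the share of its change in bond order that C2-C9 has made and the synchronicity, all at the transition state.

One check remains. What heights do the same two saddle points have at the level of the geometries? The barrier in electronic energy above the separated molecules at B3LYP-D3(BJ)/def2-SVP in the gas phase on the endo path, 10.7 kcal/mol, is lower than that on the exo path, 11.8 kcal/mol.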